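How high is the barrier for `COC(OC)[C:1](=O)[O:7]/[CH:9]=[CH:3]\[CH:4]=[N:6]\C>>COC(OC)[C:1](=O)[N:6](C)/[CH:4]=[CH:3]\[CH:9]=[O:7]`, and what does its transition state look like?

The forecaster thought of the imine nitrogen N6 reaching for the acyl carbon C1 with its lone pair, and it pictured the enol oxygen O7 being pushed out. That forecast saw only the drawing, so let us read the drawing the same way, with nothing but a pencil. On the left, C1 is a carbonyl carbon that carries the dimethoxymethyl group and is bonded to O7. O7 sits on C9, and a chain of C9, C3 and C4 runs on to N6, which bears a methyl group. C9 and C3 are joined by a double bond, and so are C4 and N6. On the right, C1 is bonded to N6, and C9 is an aldehyde carbon with O7 as its carbonyl oxygen. So N6-C1 forms and O7-C1 breaks. C9-O7 rises to a double bond, and C4-C3 rises to a double bond. N6-C4 drops to a single bond, and C3-C9 drops to a single bond. The double bonds of the chain trade places.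

The step drawn here, read from left to right, is a 1,5-shift of an acyl group from oxygen to nitrogen.

Now back to the forecast. The forecaster reasoned that the dimethoxymethyl group would pull electron density from C1 and make it a good electrophile. It reasoned that N6 would be only a moderate nucleophile, on the mistaken premise that its lone pair is conjugated with the chain; an imine's lone pair in fact lies in the plane, at right angles to the π system. O7 was thought to be a reasonable leaving group, since a new carbonyl should form at C9 as it departs. The forecaster argued that a new bond at a neutral carbonyl carbon with no charge to assist it should be the costly part of the step. The forecaster judged that this cost should decide the height of the barrier. For the geometry, the forecaster expected N6-C1 to be the longer of the two bonds at the transition state, since the nitrogen should still be approaching and the oxygen should have only begun to leave. It reasoned that the bond orders would be intermediate, so the transition state should be central.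

Now for the calculation. You asked about the look of the transition state, so the geometry comes before the height. Take the new bond. The product holds N6-C1 measuring 1.42 Å at the product end of the path, and the saddle point has N6-C1 measuring 1.87 Å at the transition state. The forecast of 1.95 Å for N6-C1 was 0.08 Å too long, which counts as a hit.

Now take the bond that has to go. The ester linkage on the left has O7-C1 measuring 1.37 Å at the reactant end of the path, and the saddle point has O7-C1 measuring 1.54 Å at the transition state. On this second distance, the forecast of 1.78 Å for O7-C1 was 0.24 Å too long.

Next come the bond orders, which say how far each bond has come. Bond orders are Wiberg bond orders in the IAO basis and charges are IAO charges, at B3LYP-D3(BJ)/def2-SVP. The saddle point carries an N6-C1 bond order of 0.45 at the transition state and an O7-C1 bond order of 0.71. Along the chain, the optimised structure has a C4-C3 bond order of 1.22 and a C9-O7 bond order of 1.25. The remaining two bonds of the chain show an N6-C4 bond order of 1.67 and a C3-C9 bond order of 1.56. Put as progress along the path, N6-C1 has made 41% of its change in bond order, and O7-C1 has made 31% of its change in bond order. The two forming and breaking bonds have made 36% of their change in bond order on average. The blind forecast that the transition state would be central does not hold: the transition state is early.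

Now look at the charges on the three atoms at the centre of the exchange. N6 carries a charge of -0.27 e on N6 at the reactant end of the path and then a charge of -0.17 e on N6 at the transition state. O7 has a charge of -0.29 e on O7 at the reactant end of the path and then a charge of -0.33 e on O7 at the transition state. C1 has a charge of 0.52 e on C1 at the reactant end of the path and then a charge of 0.48 e on C1 at the transition state.

That leaves the height you asked about. Barriers are counted from the minimum at the reactant end of the path; unless something else is named they are given in free energy (low modes after Grimme, 1 M), in the gas phase, at ωB97M-V/def2-TZVP//B3LYP-D3(BJ)/def2-SVP. Over the whole step the calculation has a reaction energy in free energy (low modes after Grimme, 1 M) between the minima at the two ends of the path at ωB97M-V/def2-TZVP//B3LYP-D3(BJ)/def2-SVP in the gas phase that comes to -5.4 kcal/mol. Now place the molecule in a continuum for a moment. Going from the gas phase to the SMD (solvation model based on density) continuum model of toluene at B3LYP-D3(BJ)/def2-SVP, in electronic energy, lowers the barrier, counted from the reactant at its lowest located minimum, by 1.6 kcal/mol. Going from the gas phase to the SMD (solvation model based on density) continuum model of acetonitrile at B3LYP-D3(BJ)/def2-SVP, in electronic energy, lowers the barrier, counted from the reactant at its lowest located minimum, by 2.6 kcal/mol. The height itself remains. On the geometries optimised at B3LYP-D3(BJ)/def2-SVP, the saddle point's and those of the minima on both sides, the barrier in free energy (low modes after Grimme, 1 M) above the minimum at the reactant end of the path in the gas phase comes to 5.4 kcal/mol at B3LYP-D3(BJ)/def2-SVP, 6.4 kcal/mol at B3LYP-D3(BJ)/6-31G(d), 5.0 kcal/mol at PBE0-D3(BJ)/def2-TZVP, 7.9 kcal/mol at ωB97X-D/def2-TZVP and 7.3 kcal/mol at ωB97M-V/def2-TZVP. The blind forecast of 27.0 kcal/mol for the barrier in free energy (low modes after Grimme, 1 M) above the minimum at the reactant end of the path at ωB97M-V/def2-TZVP//B3LYP-D3(BJ)/def2-SVP in the gas phase was 19.7 kcal/mol too high.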